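How much does the barrier of this step change when I change the level of theory?

Let us begin with the drawing, because everything else hangs on it: `O=[C:8]1[CH2:1][C@@:5](c2ccoc2)(C(F)(F)F)[O:9]1>>O=[C:8]=[CH2:1].FC(F)(F)[C:5](c1ccoc1)=[O:9]`. On the left, C5 carries a trifluoromethyl group and a furan ring, and it is also bonded to O9 and C1. C1 is the methylene carbon. C8 is the carbonyl carbon, bonded to C1 and O9. The drawn reactant holds a ring of four atoms.

Now read across the arrow. C1-C5 and O9-C8 break, while C1-C8 rises to a double bond and C5-O9 rises to a double bond. C1 and C8 end up in `C=C=O`, and C5 and O9 end up in `O=C(c1ccoc1)C(F)(F)F`. The step drawn here, read from left to right, is a [2+2] cycloreversion of a beta-lactone to a ketene and a carbonyl compound.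

The saddle point and the minima on both sides were optimised at B3LYP-D3(BJ)/def2-SVP, the geometry's own level. Each other level here is a single point on those geometries.

Your question now splits in two. What does going to another level do to the barrier? And how high does the barrier stand at each level?

Energies are given in electronic energy at B3LYP-D3(BJ)/def2-SVP in the gas phase, unless something else is named, and a barrier is counted from the reactant at its lowest located minimum.

Begin with the basis set: in electronic energy in the gas phase, the change from B3LYP-D3(BJ)/def2-SVP to B3LYP-D3(BJ)/def2-TZVP//B3LYP-D3(BJ)/def2-SVP lowers the barrier, counted from the reactant at its lowest located minimum, by 2.4 kcal/mol. Next comes another functional: in electronic energy in the gas phase, the change from B3LYP-D3(BJ)/def2-SVP to M06-2X/def2-TZVP//B3LYP-D3(BJ)/def2-SVP raises the barrier, counted from the reactant at its lowest located minimum, by 6.0 kcal/mol. A third functional has two entries, one for each basis set: in electronic energy in the gas phase, the change from B3LYP-D3(BJ)/def2-SVP to PBE0-D3(BJ)/def2-SVP//B3LYP-D3(BJ)/def2-SVP raises the barrier, counted from the reactant at its lowest located minimum, by 6.5 kcal/mol. On its second basis set, in electronic energy in the gas phase, the change from B3LYP-D3(BJ)/def2-SVP to PBE0-D3(BJ)/def2-TZVP//B3LYP-D3(BJ)/def2-SVP raises the barrier, counted from the reactant at its lowest located minimum, by 4.2 kcal/mol. The final level in the series brings a new functional and a new basis set: in electronic energy in the gas phase, the change from B3LYP-D3(BJ)/def2-SVP to ωB97X-D/6-311+G(d,p)//B3LYP-D3(BJ)/def2-SVP raises the barrier, counted from the reactant at its lowest located minimum, by 8.2 kcal/mol.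

Now the heights themselves, in the same order, with the geometry's own level at the head. With the saddle point and the minima on both sides kept as optimised at B3LYP-D3(BJ)/def2-SVP, the barrier in electronic energy above the reactant at its lowest located minimum in the gas phase comes to 50.8 kcal/mol at B3LYP-D3(BJ)/def2-SVP, 48.4 kcal/mol at B3LYP-D3(BJ)/def2-TZVP, 56.7 kcal/mol at M06-2X/def2-TZVP, 57.2 kcal/mol at PBE0-D3(BJ)/def2-SVP, 55.0 kcal/mol at PBE0-D3(BJ)/def2-TZVP and 58.9 kcal/mol at ωB97X-D/6-311+G(d,p).

Now the reaction energies, in that order again. The two sides of the arrow stand apart by a reaction energy of 29.3 kcal/mol in electronic energy between the separate, relaxed molecules of the two sides at B3LYP-D3(BJ)/def2-SVP in the gas phase. The calculation then gives a reaction energy of 22.1 kcal/mol in electronic energy between the separate, relaxed molecules of the two sides at B3LYP-D3(BJ)/def2-TZVP//B3LYP-D3(BJ)/def2-SVP in the gas phase. Then comes a reaction energy of 28.9 kcal/mol in electronic energy between the separate, relaxed molecules of the two sides at M06-2X/def2-TZVP//B3LYP-D3(BJ)/def2-SVP in the gas phase. After that stands a reaction energy of 37.8 kcal/mol in electronic energy between the separate, relaxed molecules of the two sides at PBE0-D3(BJ)/def2-SVP//B3LYP-D3(BJ)/def2-SVP in the gas phase, followed by a reaction energy of 32.1 kcal/mol in electronic energy between the separate, relaxed molecules of the two sides at PBE0-D3(BJ)/def2-TZVP//B3LYP-D3(BJ)/def2-SVP in the gas phase. The series closes with a reaction energy of 29.5 kcal/mol in electronic energy between the separate, relaxed molecules of the two sides at ωB97X-D/6-311+G(d,p)//B3LYP-D3(BJ)/def2-SVP in the gas phase.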